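Which bonds have to be made and broken in `CN(C)C(=O)[C@H:1]1[CH2:9][C@@H:2]2[CH:11]=[CH:3][C@H:7]1[CH:4]=[CH:10]2>>CN(C)C(=O)[CH:1]=[CH2:9].[cH:2]1[cH:11][cH:3][cH:7][cH:4][cH:10]1`? The step drawn here, read from left to right, is a retro-Diels-Alder loss of an alkene from a bicyclooctadiene to an arene.

What has to break? Two single bonds break, C2-C9 and C7-C1. Each of them joins a bridgehead of the reactant to its saturated bridge. No bond forms between atoms that stand apart in the reactant: what is made lies in connections that are already there.

What is the reactant? It is a bicyclic skeleton of eight carbons. C2 and C7 are the bridgeheads, and each carries one hydrogen. Three two-carbon bridges link them: C9 and C1, C11 and C3, C10 and C4. The bridges through C11 and C10 each hold a double bond, C11-C3 and C4-C10, and each of these four alkene carbons carries one hydrogen.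

What sits at the atoms of the saturated bridge? C9 is a methylene group. C1 carries one hydrogen and the dimethylamide group, attached through its carbonyl carbon. The two alkene bridges bear no substituent.

What is new in the products? In the alkene, C1-C9 rises to a double bond; C9 is now a methylene end, and C1 keeps its hydrogen and the dimethylamide group. The six carbons C2, C11, C3, C7, C4 and C10 make up a benzene ring, each bearing one hydrogen. C2-C11, C2-C10, C3-C7 and C7-C4 gain double-bond character, and C11-C3 and C4-C10, double in the reactant, become bonds of that ring.

The geometries come from B3LYP-D3(BJ)/def2-SVP; the barriers, electronic energies in the gas phase, count from the reactant at its lowest located minimum. The barrier of this step: 23.0 kcal/mol at B3LYP-D3(BJ)/def2-SVP; 30.7 kcal/mol at ωB97M-V/def2-TZVP; the move, +7.7 kcal/mol. Eight of ten of the 78 steps of its class computed alike show a move between +6.0 kcal/mol and +8.0 kcal/mol, with a median of +6.8 kcal/mol: this step lies inside that span. What to allow for on a next step of this class computed alike: 1.2 kcal/mol around the barrier at B3LYP-D3(BJ)/def2-SVP with the class's median added, as in eight of ten or more of these steps. For this step too the sum came within the allowance: 29.8 kcal/mol, 0.9 kcal/mol from its barrier at ωB97M-V/def2-TZVP.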